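`C[N:5]([OH:4])[N:6]([OH:3])[N:1](C)C`

Let us put the bond changes on the board. N5-N1 forms and O4-H3 forms. N6-N1 breaks, O3-H3 breaks and N5-O4 breaks. The reactant is `C[N:5]([OH:4])[N:6]([OH:3])[N:1](C)C`, and the whole step reads `C[N:5]([OH:4])[N:6]([OH:3])[N:1](C)C>>C[N:5]([N:6]=[O:3])[N:1](C)C.[OH2:4]`.

What sits where? N6 is the middle nitrogen: it is bonded to N5, to N1 and to the hydroxyl oxygen O3, which holds H3. N5 bears a methyl group and the other hydroxyl group, with O4. N1 bears two methyl groups. In the products, O4 holds the former H3 as water, `O`, and the dimethylamino nitrogen N1 is bonded to N5 in `C[N:1](C)[N:5](C)[N:6]=[O:3]`. N6 keeps N5 and O3, and N6-O3 rises to a double bond. So we have two things drawn in one step: a hydrogen handed across from one oxygen to the other, and an amino group shifted from one nitrogen to its neighbour. The reacting atoms form a ring of six at the saddle point.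

What do we want to know? How long are the five bonds at the saddle point? Which of them have come further, the ones around the hydrogen or the ones around N1?

For the distances, the calculation gives N5-N1 at 1.94 Å and O4-H3 at 1.13 Å and N6-N1 at 1.46 Å and O3-H3 at 1.33 Å and N5-O4 at 1.99 Å at the transition state.

To speak of progress we need a definition: by bond order is meant the Wiberg bond order in the IAO basis, by charge the IAO charge, at B3LYP-D3(BJ)/def2-SVP on the data set's geometries. We take the hydrogen and its two oxygens, where the calculation gives a bond order of 0.53 for O4-H3 at the transition state and a bond order of 0.35 for O3-H3. As shares of the change, O4-H3 and O3-H3 are about equally far along at the transition state. The bond that releases the water oxygen comes next, and N5-O4 has made 57% of its change in bond order at the transition state.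

We turn to the amino group. How far has N1 let go of N6, and how far has it taken hold of N5? The calculation finds that N6-N1 has made 21% of its change in bond order, and that N5-N1 has made 38% of its change in bond order. Set against the loss of water, at the transition state, N5-O4 is further along than N6-N1, and at the transition state, N5-O4 is further along than N5-N1. What is the bond order between N6 and O3 at the saddle point? The calculation gives a bond order of 1.13 for N6-O3 at the transition state.

Where does the saddle point stand as a whole? The calculation says that on average the several forming and breaking bonds stand at 47% of their change in bond order, and this is a central transition state.

Then the energies, and a word on how we count them: barriers are counted from the reactant as the data set optimised it on its own; unless something else is named they are given in electronic energy, in the gas phase, at B3LYP-D3/TZVP. The energies are the RGD1 data set's own, at B3LYP-D3/TZVP; the set assigned the saddle point to this reaction with a trained classifier and reports no path followed from it at a DFT level; bond orders and charges are ours, at B3LYP-D3(BJ)/def2-SVP on the data set's geometries. How high is the climb? The calculation gives a barrier of 45.8 kcal/mol in electronic energy at B3LYP-D3/TZVP in the gas phase (above the reactant as the data set optimised it on its own). For the two sides against each other it gives a reaction energy of -30.4 kcal/mol in electronic energy at B3LYP-D3/TZVP in the gas phase (between the molecules of the two sides, each as the data set optimised it on its own). For the way back it gives a 76.2 kcal/mol reverse barrier in electronic energy at B3LYP-D3/TZVP in the gas phase (above the separate products, each as the data set optimised it on its own).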